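Study note, one step to work through: `Clc1ccccc1/[CH:7]=[CH:2]/[CH2:8][B:1]1OCCO1>>Clc1ccccc1[C@H:7]([CH:2]=[CH2:8])[B:1]1OCCO1`.

The forecaster thought at once of the two oxygen atoms on B1. It reasoned that their lone pairs would feed the empty boron orbital and would damp its Lewis acidity. In the forecaster's view, this boron would have to give up that donation before it could engage the allyl pi system. The forecaster reasoned that this price would go straight into the barrier. It also reasoned that the ortho chlorine near C7 would add somewhat to the barrier.

As drawn, from left to right, this step is a 1,3-borotropic shift of an allylboron compound.

Reading the drawing slowly: C7 carries the chlorophenyl ring, C8 carries the boron, and C2 stands between them. B1 is part of a five-membered ring with two oxygen atoms and two carbon atoms. B1-C8 breaks, and B1-C7 forms as the new bond. In the drawing, C2-C7 drops to a single bond and C8-C2 rises to a double bond. The boron ends up on the carbon that bears the ring, and the far end of the chain becomes a terminal vinyl group.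

The forecaster argued from conjugation for the geometry. It reasoned that the reactant would gain from an alkene conjugated with the aryl ring, while the product would have only an isolated vinyl group. It concluded that this conjugation would outweigh the benzylic carbon-boron bond of the product, and that the step would lie uphill. That should shift the transition state toward the product, with B1-C7 shorter than B1-C8. The forecaster expected both distances to be long, with the boron only partly bonded to each carbon. It judged that the transition state would stay central all the same.

Now the calculation, starting with the energy convention: barriers are counted from the minimum at the reactant end of the path; unless something else is named they are given in electronic energy, in the gas phase, at PBE0-D3(BJ)/def2-TZVP//B3LYP-D3(BJ)/def2-SVP. For the boron to make its crossing, the calculation needs a barrier of 38.5 kcal/mol in electronic energy above the minimum at the reactant end of the path at PBE0-D3(BJ)/def2-TZVP//B3LYP-D3(BJ)/def2-SVP in the gas phase. The blind forecast of 33.0 kcal/mol for the barrier in electronic energy above the minimum at the reactant end of the path at PBE0-D3(BJ)/def2-TZVP//B3LYP-D3(BJ)/def2-SVP in the gas phase came out 5.5 kcal/mol too low. Overall the step carries a 5.8 kcal/mol reaction energy in electronic energy between the minima at the two ends of the path at PBE0-D3(BJ)/def2-TZVP//B3LYP-D3(BJ)/def2-SVP in the gas phase.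

On to the geometry, taking the breaking bond on its own. It starts from a B1-C8 distance of 1.57 Å at the reactant end of the path. The calculation then has a B1-C8 distance of 1.92 Å at the transition state. The forecast of 2.20 Å for B1-C8 came out 0.28 Å too long.

The forming bond is best read from the other end of the path, where it settles at a B1-C7 distance of 1.58 Å at the product end of the path. Back along the path stands a B1-C7 distance of 1.83 Å at the transition state. The forecast of 2.05 Å for B1-C7 came out 0.22 Å too long. Side by side, B1-C7 at the transition state, 1.83 Å, is shorter than B1-C8, 1.92 Å.

One more convention before going on: the charges are IAO charges and the bond orders are of Wiberg's kind, in the IAO basis, at B3LYP-D3(BJ)/def2-SVP. The migrating boron starts with 0.50 e on B1 at the reactant end of the path and shows 0.50 e on B1 at the transition state. The carbon that loses the boron starts with -0.40 e on C8 at the reactant end of the path and shows -0.34 e on C8 at the transition state. The carbon that receives it starts with -0.16 e on C7 at the reactant end of the path and shows -0.23 e on C7 at the transition state.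

The two boron-carbon contacts come with a B1-C7 bond order of 0.50 and a B1-C8 bond order of 0.44. Inside the allyl chain the calculation has a C8-C2 bond order of 1.33 and a C2-C7 bond order of 1.19. B1-C7 stands at 53% of its change in bond order, and B1-C8 stands at 55% of its change in bond order. The two forming and breaking bonds have made 54% of their change in bond order on average. At the transition state, B1-C8 and B1-C7 are about equally far along. The path has a single stage. As for the look of the saddle structure, the blind forecast that the transition state would be central holds: this is a central transition state.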